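Bonds to make and break in `C=C[N:9]=[N+:2]=[N-:5].Fc1ccccc1[C:1]#[CH:4]>>C=C[n:9]1[n:2][n:5][cH:4][c:1]1-c1ccccc1F`: N9-C1 and N5-C4 form, while C1-C4, drawn triple on the left, and N9-N2 and N2-N5, both drawn double on the left, end up as ring bonds. As drawn, from left to right, this step is a 1,3-dipolar cycloaddition of an azide to an alkyne. The azide `C=C[N:9]=[N+:2]=[N-:5]` is a chain of three nitrogens, N9, N2 and N5, with a vinyl group on N9. N2 carries the formal positive charge, and N5, the open end of the chain, carries the formal negative one. The alkyne `[CH:4]#[C:1]c1ccccc1F` is a terminal one: C4 bears a hydrogen, and C1 bears a benzene ring with a fluorine on the ring carbon next to the point of attachment. N9-C1 joins the vinyl-bearing nitrogen to the aryl-bearing carbon, and N5-C4 joins the open end of the azide to the hydrogen-bearing carbon. In the product `C=C[n:9]1[n:2][n:5][cH:4][c:1]1-c1ccccc1F`, the atoms N9, N2, N5, C4 and C1 make up a five-membered ring. The vinyl group on N9 and the fluorophenyl group on C1 stand on neighbouring ring atoms. As its zero a barrier has the separated molecules; every barrier here is an electronic energy at B3LYP-D3(BJ)/def2-SVP; nothing was optimised in a solvent model: the gas-phase geometries are kept, and the energy in such a model is computed on them as they are. This step has a barrier of 13.3 kcal/mol in the gas phase and one of 15.0 kcal/mol in a conductor-like polarizable continuum model of acetonitrile: a change of +1.7 kcal/mol. In the class as counted, 486 steps, a median shift of +2.0 kcal/mol is found, and a span of +1.0 kcal/mol to +3.1 kcal/mol for eight of ten; this step is one of the counted; it lies within that span. Where a further step of this class comes in, the class's rule gives that step's barrier in the conductor-like model of acetonitrile as the one in the gas phase plus 2.0 kcal/mol, the margin being 1.1 kcal/mol, the farthest that the span runs from its median; the margin is as wide as the shift scatters in the class and says nothing of a model's accuracy; the margin of this class is larger than half of its median shift (1.1 kcal/mol against 2.0 kcal/mol): in eight of ten counted steps the barrier shifts the same way, by +1.0 kcal/mol at one end and +3.1 kcal/mol at the other. This step's barrier by the rule is 13.3 kcal/mol plus 2.0 kcal/mol, which is 15.3 kcal/mol; computed in the conductor-like model of acetonitrile, the barrier is 15.0 kcal/mol, so that 0.3 kcal/mol lies between the two, inside the margin; had nothing been added, 1.7 kcal/mol would lie between the two.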